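At the reactant end of the path, before any bond has started to change, two separate molecules are present. The reaction as drawn is `O=C(C(F)(F)F)[C:4]1=[CH:1][CH2:7][CH2:12][CH:11]=[CH:2]1.O=C1OC(=O)[CH:3]=[CH:6]1>>O=C(C(F)(F)F)[c:4]1[cH:1][cH:7][cH:12][cH:11][cH:2]1.O=C1OC(=O)[CH2:3][CH2:6]1`. The step drawn here, read from left to right, is a transfer of two hydrogens from a dihydroarene to an alkene, drawn as one step.

The dihydroarene `O=C([C:4]1=[CH:1][CH2:7][CH2:12][CH:11]=[CH:2]1)C(F)(F)F` is a six-membered carbon ring with two double bonds, C4-C1 and C11-C2. C4 and C2 are direct neighbours in the ring, so the two double bonds are conjugated. The two remaining ring atoms, C7 and C12, are methylene carbons bonded to each other. C7 is attached to C1, and C12 is attached to C11. Each methylene carbon carries two hydrogens, and the one that moves is named after its carbon in each case: H7 on C7 and H12 on C12. Neither C7 nor C12 bears any group besides its hydrogens. C1, C2 and C11 each bear one hydrogen. The only substituent stands on C4: a trifluoroacetyl group, whose ketone carbon is joined to C4 and to a trifluoromethyl group. C4 lies two ring bonds from C7 and three from C12.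

The alkene `O=C1[CH:6]=[CH:3]C(=O)O1` is maleic anhydride, a five-membered ring of four carbons and one oxygen. Its double bond is C6-C3. Each of these two carbons bears one hydrogen and is attached to a carbonyl carbon of the anhydride, and the two carbonyl carbons are linked through the ring oxygen.

Two bonds break in this step, H7-C7 and C12-H12, and two bonds form, H7-C6 and H12-C3. H7 thus passes from C7 to C6, and H12 passes from C12 to C3. On the alkene side, C6-C3 drops to a single bond, which gives the saturated anhydride `O=C1[CH2:6][CH2:3]C(=O)O1`, with two hydrogens on each of C3 and C6. On the ring side, C7-C12, C7-C1, C12-C11 and C4-C2 gain double-bond character, while C4-C1 and C11-C2, double as drawn in the reactant, become bonds of a benzene ring. The product `O=C([c:4]1[cH:1][cH:7][cH:12][cH:11][cH:2]1)C(F)(F)F` keeps one hydrogen on each of C7 and C12 and still carries the trifluoroacetyl group on C4. The carbon-fluorine bonds, the ketone carbonyl and the anhydride carbonyls appear in no list of changing bonds.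

At B3LYP-D3(BJ)/def2-SVP in the gas phase: electronic energies, counted from the complex of the two partners; a bond's progress is the share made of its change in Wiberg bond order between the path's two ends. 26.7 kcal/mol up to the saddle point, -39.5 kcal/mol from end to end of the path. The saddle point has H7-C6 at 1.44 Å (bond order 0.39), H12-C3 at 1.53 Å (bond order 0.32), H7-C7 at 1.32 Å (bond order 0.51) and C12-H12 at 1.27 Å (bond order 0.59). 40%: so far, on the mean, the four forming and breaking bonds have come at the saddle point; over 33 steps of the class, computed alike, the median is 40%, and the middle eight tenths run from 39% to 41%: this step lies at that median. Up to a reaction energy of -39.0 kcal/mol, their median, these steps make up the more downhill half, with saddle points at a median of 40%; the other half at 41%: within a point of each other: in this class the two halves do not part; this step is of the more downhill half. Beside two other classes computed alike, from the most downhill on, each with its median reaction energy and the median of how far the bonds have come at its saddle points: this step's own class, 33 steps: -39.0 kcal/mol, 40%; 153 steps of the kind a hetero-Diels-Alder reaction of a heterodiene with an alkene: -28.7 kcal/mol, 36%; 65 steps of the kind a sulfoxide syn elimination: +1.2 kcal/mol, 50%. Within one point of the median of this step's class: there lie eight of ten or more of its steps, and so much a next step of the class has to allow for. B3LYP-D3(BJ)/def2-SVP puts this step's barrier too low: on the same geometries ωB97M-V/def2-TZVP gives 35.5 kcal/mol. At ωB97M-V/def2-TZVP the median reaction energy for the sulfoxide syn elimination would be about +10 kcal/mol in place of +1.2 kcal/mol.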